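Question: in the step `C/[N:2]=[N+:6](\C)[N-:4]C(=O)C(F)(F)F.C1C[CH:8]=[CH:9]O1>>C[N:2]1[N:6](C)[N:4](C(=O)C(F)(F)F)[C@H:8]2CCO[C@@H:9]12`, which bonds are new on the product side, which are gone, and what sits at the reacting atoms?

Answer: along the nitrogen chain, one methyl group sits on N2, a second methyl group sits on the middle atom N6, and a trifluoroacetyl group sits on N4, bonded through its carbonyl carbon. As drawn, N2-N6 is a double bond, N6 carries a formal plus charge and N4 a formal minus charge. The other molecule is a dihydrofuran, a five-membered ring with one oxygen atom and one carbon-carbon double bond. The ring oxygen sits on C9 and a ring methylene group sits on C8, and each of these two alkene carbons bears one hydrogen atom. As drawn, from left to right, this step is a 1,3-dipolar cycloaddition of an azimine to an alkene.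

Two bonds form: N2-C9 and N4-C8. The nitrogen bearing a methyl group bonds to the carbon bearing oxygen, and the nitrogen bearing the trifluoroacetyl group bonds to the carbon bearing the methylene group. C9-C8 drops to a single bond, and N2-N6 drops to a single bond. The formal charges on N6 and N4 are gone in the neutral product `C[N:2]1[C@@H:9]2OCC[C@@H:8]2[N:4](C(=O)C(F)(F)F)[N:6]1C`. Its new five-membered ring consists of the three nitrogen atoms and the two former alkene carbons, and it shares one carbon-carbon bond with the oxygen ring. C8 and C9 are drawn as stereocentres on the product side.

Geometries, harmonic frequencies and energies are all computed at B3LYP-D3(BJ)/def2-SVP in the gas phase; in this class two molecules become one; for both reaction energies the reactant side's energy is taken off the product side's: a difference between the separate, relaxed molecules of the two sides. The electronic reaction energy of this step, -46.9 kcal/mol, becomes -42.3 kcal/mol with zero-point energy: the correction amounts to +4.6 kcal/mol. The correction is a change in zero-point energy, the energy that every vibration keeps even at absolute zero: where two molecules join, part of their translation and rotation turns into new vibrations, which add to the product side's zero-point energy. Whatever the class, over 22,029 computed steps in which two molecules become one, the largest with 28 non-hydrogen atoms, the corrections have their median at +4.5 kcal/mol; +3.4 kcal/mol to +5.6 kcal/mol holds four in five; for a step whose class is not counted, that gives: electronic reaction energy plus 4.5 kcal/mol, margin 1.1 kcal/mol. That margin comes from the classes counted, most of them cycloadditions, and holds less often outside them. +4.6 kcal/mol is the median correction of 232 counted steps of this one class; four in five of them lie from +4.2 kcal/mol to +5.1 kcal/mol; the step told here stands inside that range. The finer rule puts the reaction energy with zero-point energy of a further step of the class at its electronic reaction energy plus 4.6 kcal/mol, margin 0.5 kcal/mol, as far as that range reaches from the median; a margin here is on the correction alone, not on the reaction energy's own accuracy. On this step the coarser rule gives -42.4 kcal/mol against -42.3 kcal/mol computed: 0.1 kcal/mol apart, inside the coarser rule's margin of 1.1 kcal/mol. The class's rule on this step: -46.9 kcal/mol plus 4.6 kcal/mol gives -42.3 kcal/mol, which is the computed value to the tenth; on this step the class's rule is the closer of the two.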